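Start with the groups on the reacting atoms. In `CC(=O)Oc1cccc([C:6]#[N+:1][S-:7])c1.Cl[C:8]#[CH:2]>>CC(=O)Oc1cccc(-[c:6]2[n:1][s:7][cH:2][c:8]2Cl)c1`, C6 carries a benzene ring with an ester group on it. C6 is joined to N1, which bears the formal positive charge, and N1 is joined to the terminal S7, which bears the formal negative charge. In the small partner, C8 bears the chlorine and C2 bears a hydrogen.

Which bonds form? C6-C8 forms and S7-C2 forms. The product is drawn with a five-membered ring. The step drawn here, read from left to right, is a 1,3-dipolar cycloaddition of a nitrile sulfide to an alkyne.

What should the structures promise? From the structures one would expect the chlorine on C8 to polarise the triple bond, with C2 as the electrophilic end. The sulfur end of the dipole should then pair with C2, and that match should keep the barrier low. Bending the linear dipole and the alkyne should add a cost to that barrier. The forecaster mistakenly reasoned that the weak nitrogen-sulfur link would be given up for a stabilised ring, when in fact the N1-S7 bond is kept in that ring. It thought that this trade should make the reaction energy strongly negative.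

How high is the barrier? Energies are given in electronic energy at ωB97M-V/def2-TZVP//B3LYP-D3(BJ)/def2-SVP in the gas phase, unless something else is named, and a barrier is counted from the separated molecules. The calculation arrives at a barrier in electronic energy above the separated molecules at ωB97M-V/def2-TZVP//B3LYP-D3(BJ)/def2-SVP in the gas phase that comes to 11.7 kcal/mol. The blind forecast of 13.0 kcal/mol for the barrier in electronic energy above the separated molecules at ωB97M-V/def2-TZVP//B3LYP-D3(BJ)/def2-SVP in the gas phase lies 1.3 kcal/mol over the calculated value and counts as a hit.

What does the kind of energy do to that figure? Zero-point energy comes in with a barrier in electronic energy with zero-point energy above the separated molecules at ωB97M-V/def2-TZVP//B3LYP-D3(BJ)/def2-SVP in the gas phase that comes to 12.1 kcal/mol. The enthalpy of activation is the heat taken up at constant pressure on going from the reactants to the saddle point. For this quantity the step has a barrier in enthalpy above the separated molecules at ωB97M-V/def2-TZVP//B3LYP-D3(BJ)/def2-SVP in the gas phase that comes to 11.7 kcal/mol. Free energy brings in a barrier in free energy (harmonic, 1 atm) above the separated molecules at ωB97M-V/def2-TZVP//B3LYP-D3(BJ)/def2-SVP in the gas phase that comes to 23.3 kcal/mol. The treatment of low modes gives a barrier in free energy (low modes after Grimme, 1 atm) above the separated molecules at ωB97M-V/def2-TZVP//B3LYP-D3(BJ)/def2-SVP in the gas phase that comes to 23.9 kcal/mol. A change of standard state gives a barrier in free energy (harmonic, 1 M) above the separated molecules at ωB97M-V/def2-TZVP//B3LYP-D3(BJ)/def2-SVP in the gas phase that comes to 21.4 kcal/mol. Both changes at once give a barrier in free energy (low modes after Grimme, 1 M) above the separated molecules at ωB97M-V/def2-TZVP//B3LYP-D3(BJ)/def2-SVP in the gas phase that comes to 22.0 kcal/mol.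

What do other levels give on the same geometries? Keeping the structures of the saddle point and of the minima on both sides as B3LYP-D3(BJ)/def2-SVP gave them, the barrier in electronic energy above the separated molecules in the gas phase is 8.0 kcal/mol at B3LYP-D3(BJ)/def2-SVP, 8.0 kcal/mol at B3LYP-D3(BJ)/6-31G(d), 12.5 kcal/mol at M06-2X/6-31G(d), 9.8 kcal/mol at PBE0-D3(BJ)/def2-TZVP and 11.7 kcal/mol at ωB97M-V/def2-TZVP. Set against the geometries' own level, going from B3LYP-D3(BJ)/def2-SVP to B3LYP-D3(BJ)/6-31G(d)//B3LYP-D3(BJ)/def2-SVP, in electronic energy in the gas phase, moves the barrier, counted from the separated molecules, by 0.0 kcal/mol, which counts as about the same. On the same footing, going from B3LYP-D3(BJ)/def2-SVP to M06-2X/6-31G(d)//B3LYP-D3(BJ)/def2-SVP, in electronic energy in the gas phase, raises the barrier, counted from the separated molecules, by 4.5 kcal/mol. Going from B3LYP-D3(BJ)/def2-SVP to PBE0-D3(BJ)/def2-TZVP//B3LYP-D3(BJ)/def2-SVP, in electronic energy in the gas phase, raises the barrier, counted from the separated molecules, by 1.9 kcal/mol.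

Where does the step lead? The step has a reaction energy in electronic energy between the minima at the two ends of the path at ωB97M-V/def2-TZVP//B3LYP-D3(BJ)/def2-SVP in the gas phase that comes to -84.3 kcal/mol. It also has a reaction energy in electronic energy between the minima at the two ends of the path at B3LYP-D3(BJ)/def2-SVP in the gas phase that comes to -75.8 kcal/mol. Finally there is a reaction energy in electronic energy between the separate, relaxed molecules of the two sides at ωB97M-V/def2-TZVP//B3LYP-D3(BJ)/def2-SVP in the gas phase that comes to -91.1 kcal/mol. The blind forecast of -68.0 kcal/mol for the reaction energy in electronic energy between the separate, relaxed molecules of the two sides at ωB97M-V/def2-TZVP//B3LYP-D3(BJ)/def2-SVP in the gas phase lies 23.1 kcal/mol over the calculated value.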